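Carbamoyl member: `C[C@:8]12[C@@H](C(N)=O)C[C@H:5]([CH:6]=[N:1]1)[N:3]=[N:2]2>>C[C:8]1=[N:1][CH:6]=[CH:5]C[C@@H]1C(N)=O.[N:3]#[N:2]` Hydrogen member: `C[C@@:8]12CC[C@@H:5]([CH:6]=[N:1]1)[N:3]=[N:2]2>>C[C:8]1=[N:1][CH:6]=[CH:5]CC1.[N:3]#[N:2]`

Taken from left to right as drawn, each of the two reactions is a retro-Diels-Alder loss of dinitrogen from the bridged adduct of an azine and an alkene or allene.

Same in both: the labelled atoms and everything that happens to their bonds. Each left-hand side is one bicyclic molecule with three bridges of two atoms apiece, and each right-hand side holds two molecules, a six-membered ring and dinitrogen. On the left, C8 and C5 are the bridgeheads and C8 carries a methyl group. N2 and N3 make up one bridge, N1 and C6 another, and two unlabelled carbons the third.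

Going to the right-hand side, C8-N2 breaks and N3-C5 breaks. N2-N3 rises to a triple bond, and these two atoms are the dinitrogen. C8-N1 rises to a double bond, C5-C6 rises to a double bond, and C6-N1 drops to a single bond. The new ring runs through C8, N1, C6, C5 and the two unlabelled carbons.

The one changed group: the carbamoyl member has a carbamoyl group on the unlabelled carbon bonded to C8, and the hydrogen member has a hydrogen atom there. On both sides of the reaction that carbon is next to C8, and one methylene separates it from C5.

Both reaction energies are defined alike: the difference between the separate, relaxed molecules of the two sides, with the left-hand side subtracted; what is compared throughout is the electronic reaction energy at B3LYP-D3(BJ)/def2-SVP; reactants and products keep their gas-phase structures, and the solvent model is applied to these in a single-point calculation; a difference of 1.0 kcal/mol or less is too close to call; above that, the lower reaction energy is the more negative or less positive one.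

For the reaction energy in the gas phase the calculation returns -31.9 kcal/mol for the carbamoyl member and -31.6 kcal/mol for the hydrogen member; with a difference of 0.3 kcal/mol no lower member is named.

Taken in a conductor-like polarizable continuum model of acetonitrile, the reaction energy is -30.4 kcal/mol in the carbamoyl member's case and -29.0 kcal/mol in the hydrogen member's: a difference of 1.4 kcal/mol, and the carbamoyl member lies lower.

On paper, the hydrogen member's reaction forwards and the carbamoyl member's backwards add up to an exchange, whose energy is the hydrogen member's reaction energy less the carbamoyl member's.

Between the gas phase and the conductor-like model of acetonitrile the shifts in reaction energy are +1.5 kcal/mol for the carbamoyl member, +2.6 kcal/mol for the hydrogen member: the difference goes from +0.3 kcal/mol to +1.4 kcal/mol, a change of 1.1 kcal/mol.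

The count for this class covers 416 pairs built from 385 reactions: signs aside, the median is 2.4 kcal/mol for a reaction energy's shift and 0.3 kcal/mol for a difference's change, and 0.7 kcal/mol bounds the change in eight pairs out of ten; a lower member is named in the gas phase in 191 pairs; in the conductor-like model of acetonitrile that member stays lower in 157, gives way in none, and the call is too close in 34; this pair was itself counted for the class.

Looking ahead to the next pair of this class, carry the difference in the gas phase over unchanged; eight times out of ten the difference in the conductor-like model of acetonitrile lies within 0.7 kcal/mol of that; in 157 of the 191 ranked pairs the lower member stays the same; a difference changes by 0.3 kcal/mol in the median, a reaction energy on its own shifts by 2.4 kcal/mol: at least twice as much; the counts compare one setting with the other and give no verdict on the continuum model.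

This pair's own difference changes by 1.1 kcal/mol between the two settings, outside the rule's 0.7 kcal/mol; no ranking can be given in the gas phase; in the conductor-like model of acetonitrile the carbamoyl member is the lower.

How often such an estimate holds was counted on some computed cases of the class; for further cases it may hold less often.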